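Which bonds change in the rearrangement `FC(F)(F)C(F)(F)[C:4]([CH2:2][CH2:1][CH:5]=[CH2:3])=[CH2:9]>>FC(F)(F)C(F)(F)[C:4](=[CH2:2])[CH2:9][CH2:3][CH:5]=[CH2:1]`, and what barrier does the calculation give for it?

The ring of atoms in which the bonds change has six members at the transition state, C3, C5, C1, C2, C4 and C9, and its shape is a chair. In the reactant those six carbons form an open chain. C3 is the methylene end of a vinyl group and is double-bonded to C5. C5 is joined by a single bond to C1, C1 to C2 and C2 to C4, so C1 and C2 are the two methylene carbons between the two double bonds. C4 carries the pentafluoroethyl group and is double-bonded to C9, the second methylene end. The two ends of the chain, C3 and C9, are the atoms that join, and this makes the step a Cope rearrangement.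

C3-C9 forms and C1-C2 breaks in the same step. C5-C1 rises to a double bond, and C2-C4 rises to a double bond. C3-C5 drops to a single bond, and C4-C9 drops to a single bond.

The product then reads as follows. C4 is double-bonded to C2, which is now a methylene end, and C4 is joined by single bonds to C9, C9 to C3 and C3 to C5. C5 is double-bonded to C1, the new methylene end of the vinyl group. Atom for atom, C2 has taken the place of C9, C1 the place of C3, C9 the place of C2 and C3 the place of C1. C4 keeps the pentafluoroethyl group. Without labels, reactant and product are one structure, `C=CCCC(=C)C(F)(F)C(F)(F)F`, and only the labels tell the two sides apart.

No structure was relaxed in a solvent: each number there rests on single points at the gas-phase geometries and is set against the gas phase; energies are electronic, at B3LYP-D3(BJ)/def2-SVP, the barrier counted from the minimum at the reactant end of the path; 0.5 kcal/mol or less counts as about the same.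

For this step the calculation finds a barrier of 29.4 kcal/mol in the gas phase.

With the conductor-like model, acetonitrile lowers the barrier by 0.2 kcal/mol; toluene lowers it by 0.1 kcal/mol: both count as about the same as in the gas phase.

With SMD, acetonitrile lowers the barrier by 0.5 kcal/mol; toluene lowers it by 0.4 kcal/mol: both count as about the same as in the gas phase.

For each solvent the two continuum models, the conductor-like one and SMD, give barriers within 0.5 kcal/mol of each other.

Charges are IAO charges.

The labelled atoms are the six chain carbons C1, C2, C3, C4, C5 and C9 as drawn, and the bonds that change at them are C3-C9, C1-C2, C5-C1, C2-C4, C3-C5 and C4-C9.

The labelled atoms bear about as much charge, whatever its sign, at the transition state as at the reactant end of the path.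

Of every 100 steps computed alike whose labelled atoms bear about as much charge, signs aside, at the transition state, acetonitrile in the conductor-like model lowers the barrier in 55, leaves it about the same in 33 and raises it in 12: this step is one of the 33 with about the same barrier; in SMD acetonitrile leaves this step's barrier about the same.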